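In the reaction `C[C:4](=[CH2:9])[CH:1]=[O:6].C1C[CH:2]=[CH:7]1>>C[C:4]1=[CH:1][O:6][C@H:2]2CC[C@H:7]2[CH2:9]1`, the aldehyde on the left carries a methyl group on C4, and C4 has two further neighbours: the methylene end C9, held by a double bond, and the aldehyde carbon C1, held by a single bond. C1 bears one hydrogen and is doubly bonded to O6, which has no other neighbour. The atoms C9, C4, C1 and O6 thus make an unbroken chain of four, with a double bond at each end and a single bond in the middle. The methyl group stands on an inner atom of that chain, next to C9 and next to C1, and takes no part in the bond changes. The other reactant is a ring of four carbons with one double bond, between C2 and C7. Each of these two atoms bears one hydrogen and one ring methylene group, so as drawn the ring offers two equivalent ends. The product shows how the two reactants are joined. C9-C7 forms at one end of the chain and O6-C2 forms at the other, so two bonds form and a six-membered ring closes through O6, C1, C4, C9, C7 and C2. Within the old chain, C9-C4 drops to a single bond, C1-O6 drops to a single bond and C4-C1 rises to a double bond. C7-C2 drops to a single bond and stays in the four-membered ring, which the product shares with the six-membered ring along that bond. O6 now sits in the ring between C1 and C2, C9 is a ring methylene group between C4 and C7, and the methyl group still stands on C4. No hydrogen changes its place in the step. The transition state is endo, and at it the reacting atoms form a ring of six atoms.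

No structure was relaxed in a solvent: each number there rests on single points at the gas-phase geometries and is set against the gas phase; energies are electronic, at B3LYP-D3(BJ)/def2-SVP, the barrier counted from the complex of the two partners; 0.5 kcal/mol or less counts as about the same. The calculation finds a barrier of 18.2 kcal/mol in the gas phase for this step. Acetonitrile raises the barrier by 0.2 kcal/mol in the conductor-like model and raises it by 0.6 kcal/mol in SMD: the first counts as about the same as in the gas phase. Toluene raises the barrier by 0.1 kcal/mol in the conductor-like model and raises it by 0.4 kcal/mol in SMD: both count as about the same as in the gas phase. Acetonitrile and toluene leave the barrier about where the other does, 0.1 kcal/mol apart, both in the conductor-like model. The charges are IAO charges. The labelled atoms are the four chain atoms C9, C4, C1 and O6 of the aldehyde and the two ring atoms C2 and C7 of the other reactant: C9-C7 forms, O6-C2 forms, C4-C1 rises to a double bond, C9-C4 drops to a single bond, C1-O6 drops to a single bond and C7-C2 drops to a single bond. Signs aside, the labelled atoms bear 0.13 e less charge at the transition state than at the reactant end of the path. Take 100 steps computed alike whose labelled atoms bear over 0.10 e less charge, signs aside, at the transition state: acetonitrile in the conductor-like model lowers the barrier in 31 of them, leaves it about the same in 36 and raises it in 33; this step is among the 36 with about the same barrier; in SMD acetonitrile raises this step's barrier.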